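`CO[C:3](=[CH2:8])[O:9][CH2:5]/[CH:7]=[CH:6]/c1ccc(C#N)cc1`

How high is the barrier of the step below at five levels of theory, and how far does each value lie from the value at the level of the optimised structures?

The ring of atoms in which the bonds change runs through C3, O9, C5, C7, C6 and C8 at the saddle point of the reaction `CO[C:3](=[CH2:8])[O:9][CH2:5]/[CH:7]=[CH:6]/c1ccc(C#N)cc1>>CO[C:3]([CH2:8][C@@H:6](c1ccc(C#N)cc1)[CH:7]=[CH2:5])=[O:9]`. C8-C6 forms and O9-C5 breaks. C3-O9 rises to a double bond and C5-C7 rises to a double bond. C8-C3 drops to a single bond and C7-C6 drops to a single bond. As drawn, C3 carries the methoxy group and ends as the carbon of the ester group, and C6 carries the benzene ring with the cyano group. At the saddle point, the calculation finds these six atoms in a chair. As drawn, from left to right, this step is a Claisen-type [3,3]-sigmatropic rearrangement of an allyl vinyl or allyl aryl ether, sulfide or amine.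

The saddle point and the minima on both sides were optimised at B3LYP-D3(BJ)/def2-SVP, and every other level here is a single point on those structures. What barrier and what reaction energy belong to the level of the optimisation, and what do the other levels give? The setting, unless another is named: electronic energy, B3LYP-D3(BJ)/def2-SVP, the gas phase, with a barrier measured from the reactant at its lowest located minimum.

The step from the reactant over the saddle point carries a 19.9 kcal/mol barrier in electronic energy above the reactant at its lowest located minimum at B3LYP-D3(BJ)/def2-SVP in the gas phase. Between the two ends of the step, the calculation arrives at a reaction energy of -30.2 kcal/mol in electronic energy between the reactant and the product, each at its lowest located minimum at B3LYP-D3(BJ)/def2-SVP in the gas phase.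

The first single point is B3LYP/6-31G(d). Over the saddle point, the step there carries a 20.9 kcal/mol barrier in electronic energy above the reactant at its lowest located minimum at B3LYP/6-31G(d)//B3LYP-D3(BJ)/def2-SVP in the gas phase. The step ends with a reaction energy of -29.2 kcal/mol in electronic energy between the reactant and the product, each at its lowest located minimum at B3LYP/6-31G(d)//B3LYP-D3(BJ)/def2-SVP in the gas phase. Going from B3LYP-D3(BJ)/def2-SVP to B3LYP/6-31G(d)//B3LYP-D3(BJ)/def2-SVP, in electronic energy in the gas phase, moves the barrier, counted from the reactant at its lowest located minimum, by 1.0 kcal/mol: the two values count as about the same.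

What does PBE0-D3(BJ)/def2-TZVP give for the same structures? The saddle point stands at a 21.6 kcal/mol barrier in electronic energy above the reactant at its lowest located minimum at PBE0-D3(BJ)/def2-TZVP//B3LYP-D3(BJ)/def2-SVP in the gas phase. For the ends of the step, the single points yield a reaction energy of -31.6 kcal/mol in electronic energy between the reactant and the product, each at its lowest located minimum at PBE0-D3(BJ)/def2-TZVP//B3LYP-D3(BJ)/def2-SVP in the gas phase. Going from B3LYP-D3(BJ)/def2-SVP to PBE0-D3(BJ)/def2-TZVP//B3LYP-D3(BJ)/def2-SVP, in electronic energy in the gas phase, raises the barrier, counted from the reactant at its lowest located minimum, by 1.7 kcal/mol.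

Two levels remain, ωB97M-V/def2-TZVP and ωB97X-D/def2-TZVP, taken in that order. The former assigns the step a 25.1 kcal/mol barrier in electronic energy above the reactant at its lowest located minimum at ωB97M-V/def2-TZVP//B3LYP-D3(BJ)/def2-SVP in the gas phase. Its value for the ends of the step is a reaction energy of -33.3 kcal/mol in electronic energy between the reactant and the product, each at its lowest located minimum at ωB97M-V/def2-TZVP//B3LYP-D3(BJ)/def2-SVP in the gas phase. Going from B3LYP-D3(BJ)/def2-SVP to ωB97M-V/def2-TZVP//B3LYP-D3(BJ)/def2-SVP, in electronic energy in the gas phase, raises the barrier, counted from the reactant at its lowest located minimum, by 5.2 kcal/mol.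

The latter assigns the step a 25.2 kcal/mol barrier in electronic energy above the reactant at its lowest located minimum at ωB97X-D/def2-TZVP//B3LYP-D3(BJ)/def2-SVP in the gas phase. Its value for the ends of the step is a reaction energy of -33.3 kcal/mol in electronic energy between the reactant and the product, each at its lowest located minimum at ωB97X-D/def2-TZVP//B3LYP-D3(BJ)/def2-SVP in the gas phase. Going from B3LYP-D3(BJ)/def2-SVP to ωB97X-D/def2-TZVP//B3LYP-D3(BJ)/def2-SVP, in electronic energy in the gas phase, raises the barrier, counted from the reactant at its lowest located minimum, by 5.3 kcal/mol.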